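`C[CH:9]=[N+:6]=[N-:5].CC(C)C[C:1]#[CH:3]`

Five atoms, C9, N6, N5, C1 and C3, form the ring in which the bonds change at the saddle point of `C[CH:9]=[N+:6]=[N-:5].CC(C)C[C:1]#[CH:3]>>CC(C)C[C:1]1=[CH:3][C@@H:9](C)[N:6]=[N:5]1`. The step drawn here, read from left to right, is a 1,3-dipolar cycloaddition of a diazo compound to an alkyne. In the diazo compound `C[CH:9]=[N+:6]=[N-:5]`, C9 carries a methyl group and a hydrogen and is joined to N6, which is joined in turn to the terminal N5. In the alkyne `[CH:3]#[C:1]CC(C)C`, C3 carries a hydrogen and C1 the isobutyl group. The drawing shows which new bonds are needed: C9-C3 forms and N5-C1 forms. C9-N6 drops to a single bond. C3-C1, a triple bond in the alkyne, stands as a double bond in the product. C1 keeps the isobutyl group, and C9 keeps its methyl group and its hydrogen.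

The saddle point and the minima on both sides were optimised at B3LYP-D3(BJ)/def2-SVP in the gas phase, and every other level named here is a single point on those geometries. How high is the barrier at the geometries' own level, and what is the reaction energy? How far do these numbers differ from level to level?

What follows is electronic energy at B3LYP-D3(BJ)/def2-SVP in the gas phase, with each barrier counted from the separated molecules, wherever nothing else is named. The step has an 11.7 kcal/mol barrier at B3LYP-D3(BJ)/def2-SVP in the gas phase, in electronic energy, above the separated molecules. Across the whole step stands a -56.4 kcal/mol reaction energy at B3LYP-D3(BJ)/def2-SVP in the gas phase, in electronic energy, between the separate, relaxed molecules of the two sides.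

The single points begin with a 15.7 kcal/mol barrier at B3LYP/6-31G(d)//B3LYP-D3(BJ)/def2-SVP in the gas phase, in electronic energy, above the separated molecules. The whole step comes out with a -54.4 kcal/mol reaction energy at B3LYP/6-31G(d)//B3LYP-D3(BJ)/def2-SVP in the gas phase, in electronic energy, between the separate, relaxed molecules of the two sides. Set against B3LYP-D3(BJ)/def2-SVP, B3LYP/6-31G(d)//B3LYP-D3(BJ)/def2-SVP raises the barrier, counted from the separated molecules, by 4.0 kcal/mol; both barriers are in electronic energy in the gas phase.

The next level keeps the basis set of the geometries and changes the functional, giving an 11.0 kcal/mol barrier at PBE0-D3(BJ)/def2-SVP//B3LYP-D3(BJ)/def2-SVP in the gas phase, in electronic energy, above the separated molecules. For the whole step there is a -65.1 kcal/mol reaction energy at PBE0-D3(BJ)/def2-SVP//B3LYP-D3(BJ)/def2-SVP in the gas phase, in electronic energy, between the separate, relaxed molecules of the two sides. Set against B3LYP-D3(BJ)/def2-SVP, PBE0-D3(BJ)/def2-SVP//B3LYP-D3(BJ)/def2-SVP moves the barrier, counted from the separated molecules, by 0.7 kcal/mol: the two values count as about the same; both barriers are in electronic energy in the gas phase.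

Two further levels share one functional and differ in basis set. The first of them gives a 14.6 kcal/mol barrier at ωB97X-D/def2-SVP//B3LYP-D3(BJ)/def2-SVP in the gas phase, in electronic energy, above the separated molecules. Its counterpart for the whole step is a -62.4 kcal/mol reaction energy at ωB97X-D/def2-SVP//B3LYP-D3(BJ)/def2-SVP in the gas phase, in electronic energy, between the separate, relaxed molecules of the two sides. Set against B3LYP-D3(BJ)/def2-SVP, ωB97X-D/def2-SVP//B3LYP-D3(BJ)/def2-SVP raises the barrier, counted from the separated molecules, by 2.9 kcal/mol; both barriers are in electronic energy in the gas phase. The second gives a 15.2 kcal/mol barrier at ωB97X-D/6-311+G(d,p)//B3LYP-D3(BJ)/def2-SVP in the gas phase, in electronic energy, above the separated molecules. The whole step then stands at a -59.7 kcal/mol reaction energy at ωB97X-D/6-311+G(d,p)//B3LYP-D3(BJ)/def2-SVP in the gas phase, in electronic energy, between the separate, relaxed molecules of the two sides. Set against B3LYP-D3(BJ)/def2-SVP, ωB97X-D/6-311+G(d,p)//B3LYP-D3(BJ)/def2-SVP raises the barrier, counted from the separated molecules, by 3.5 kcal/mol; both barriers are in electronic energy in the gas phase.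

One level remains, with a functional and a basis set of its own, and it brings a 14.8 kcal/mol barrier at ωB97M-V/def2-TZVP//B3LYP-D3(BJ)/def2-SVP in the gas phase, in electronic energy, above the separated molecules. For the whole step it brings a -59.2 kcal/mol reaction energy at ωB97M-V/def2-TZVP//B3LYP-D3(BJ)/def2-SVP in the gas phase, in electronic energy, between the separate, relaxed molecules of the two sides. Set against B3LYP-D3(BJ)/def2-SVP, ωB97M-V/def2-TZVP//B3LYP-D3(BJ)/def2-SVP raises the barrier, counted from the separated molecules, by 3.1 kcal/mol; both barriers are in electronic energy in the gas phase.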